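Look at the reaction as drawn, `C[N-:3][N+:4]#[C:1]C(F)(F)F.CC(=O)N(C)[C:9](C)=[CH2:6]>>CC(=O)N(C)[C@:9]1(C)[C:1](C(F)(F)F)=[N:4][N:3](C)[CH2:6]1`, and name the bonds you have to make: C1-C9 and N3-C6. Nothing is drawn as broken outright. What else changes in the drawing? C9-C6 drops to a single bond, and C1-N4, a triple bond on the left, stands as a double bond on the right. Where do the groups sit? C1 carries the trifluoromethyl group and N3 a methyl group, with the formal negative charge on N3 and the formal positive charge on N4. In the second molecule, C9 carries a methyl group and the amide nitrogen, and C6 is the methylene end. Close both new bonds and you have a five-membered ring of C1, N4, N3, C6 and C9.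

As drawn, from left to right, this step is a 1,3-dipolar cycloaddition of a nitrile imine to an alkene.

Where do the structures come from? The saddle point and the minima on both sides were optimised at B3LYP-D3(BJ)/def2-SVP, and that is the geometry's own level. Every other level you meet in this case is a single point on those same structures. Three questions stand open. What does each of the other levels do to the barrier? How high is the barrier at each one? And what happens to the reaction energy from level to level?

One convention for everything that comes: unless something else is named, barriers are counted from the separated molecules and given in electronic energy, in the gas phase, at B3LYP-D3(BJ)/def2-SVP.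

Take the shifts one level at a time. Which comes first? The level that shares the basis set of the reference: with B3LYP-D3(BJ)/def2-SVP as the reference, B3LYP/def2-SVP//B3LYP-D3(BJ)/def2-SVP gives a barrier, counted from the separated molecules, that is 9.9 kcal/mol higher, in electronic energy in the gas phase. Which comes next? A level whose name differs in the basis set alone: with B3LYP-D3(BJ)/def2-SVP as the reference, B3LYP-D3(BJ)/6-31G(d)//B3LYP-D3(BJ)/def2-SVP moves the barrier, counted from the separated molecules, by no more than 0.9 kcal/mol, in electronic energy in the gas phase: the two values count as about the same. Then you change both parts of the name, functional and basis set: with B3LYP-D3(BJ)/def2-SVP as the reference, M06-2X/def2-TZVP//B3LYP-D3(BJ)/def2-SVP gives a barrier, counted from the separated molecules, that is 7.1 kcal/mol higher, in electronic energy in the gas phase.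

You have the shifts, so now for the barriers themselves, in the same order of levels. Keeping the structures of the saddle point and of the minima on both sides as B3LYP-D3(BJ)/def2-SVP gave them, the barrier in electronic energy above the separated molecules in the gas phase is 5.9 kcal/mol at B3LYP-D3(BJ)/def2-SVP, 15.8 kcal/mol at B3LYP/def2-SVP, 5.0 kcal/mol at B3LYP-D3(BJ)/6-31G(d) and 13.0 kcal/mol at M06-2X/def2-TZVP.

What about the step as a whole, from the separate molecules on the left to the ring on the right? The geometry's own level gives a -66.3 kcal/mol reaction energy between the separate, relaxed molecules of the two sides, in electronic energy at B3LYP-D3(BJ)/def2-SVP in the gas phase. The level that shares its basis set comes to a -55.8 kcal/mol reaction energy between the separate, relaxed molecules of the two sides, in electronic energy at B3LYP/def2-SVP//B3LYP-D3(BJ)/def2-SVP in the gas phase. With the change of basis set alone, you read a -66.2 kcal/mol reaction energy between the separate, relaxed molecules of the two sides, in electronic energy at B3LYP-D3(BJ)/6-31G(d)//B3LYP-D3(BJ)/def2-SVP in the gas phase. And the level with both parts of its name changed gives a -66.0 kcal/mol reaction energy between the separate, relaxed molecules of the two sides, in electronic energy at M06-2X/def2-TZVP//B3LYP-D3(BJ)/def2-SVP in the gas phase.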